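Which bonds have to be made and broken in `COC(=O)[C:7]1=[CH:6][C@H:2]2[C@@H]([Se]C)C[C@@H:1]1[O:9][C:8]2=O>>COC(=O)[C:7]1=[CH:1]C[C@H]([Se]C)[CH:2]=[CH:6]1.O=[C:8]=[O:9]`, and what barrier does the calculation give for this step? As drawn, from left to right, this step is a retro-Diels-Alder loss of carbon dioxide from the bicyclic adduct of a 2-pyrone and an alkene. C2-C8 breaks and C1-O9 breaks. C2-C6 rises to a double bond, C7-C1 rises to a double bond and O9-C8 rises to a double bond, while C6-C7 drops to a single bond. The reactant `COC(=O)[C:7]1=[CH:6][C@@H:2]2[C:8](=O)[O:9][C@H:1]1C[C@@H]2[Se]C` is a bridged lactone with C1 and C2 as its bridgehead carbons, each bearing one hydrogen. Three bridges of two atoms join these bridgeheads. In the first, C7 stands on C1 and C6 stands on C2, with a carbon-carbon double bond between them; C7 carries the methyl ester group and C6 carries a hydrogen. In the second, O9 stands on C1 and the carbonyl carbon C8 stands on C2. In the third, a methylene carbon stands on C1 and a carbon bearing the methylselanyl group stands on C2. The first and third bridges complete a six-membered carbon ring with the bridgeheads. The product `COC(=O)[C:7]1=[CH:1]C[C@H]([Se]C)[CH:2]=[CH:6]1` is a cyclohexadiene with two ring double bonds in conjugation. In it C1 bears a hydrogen and its double bond to C7, and C2 bears a hydrogen and its double bond to C6. The lactone bridge leaves as `O=[C:8]=[O:9]`, in which C8 stands between O9 and the former carbonyl oxygen. The geometries come from B3LYP-D3(BJ)/def2-SVP; the barriers, electronic energies in the gas phase, count from the reactant at its lowest located minimum. -1.4 kcal/mol: by so much this step's barrier moves from B3LYP/def2-SVP, 31.9 kcal/mol, to B3LYP-D3(BJ)/def2-SVP, 30.5 kcal/mol. The class's own record, 244 steps computed alike: a median move of -0.3 kcal/mol, eight of ten from -0.7 kcal/mol to +0.2 kcal/mol: this step lies under the lower end of that span. A small median move, -0.3 kcal/mol: the allowance is what to mind; for a next step of this class computed alike, add the class's median to its barrier at B3LYP/def2-SVP and allow 0.5 kcal/mol either way for the barrier at B3LYP-D3(BJ)/def2-SVP: of the steps counted, eight of ten or more bear that out. This step's own barriers, 31.9 kcal/mol at B3LYP/def2-SVP and 30.5 kcal/mol at B3LYP-D3(BJ)/def2-SVP, differ by 1.4 kcal/mol; the class's median added gives a sum of 31.6 kcal/mol, 1.1 kcal/mol away: outside the allowance. The 244 steps counted include this step. On the same geometries the more reliable ωB97M-V/def2-TZVP gives this step a barrier of 37.6 kcal/mol.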